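In `CC[c:1]1[n:10][n:8][cH:9][n:6][n:3]1.CO[C:7]#[CH:11]>>CC[C@:1]12[N:10]=[N:8][C@H:9]([N:6]=[N:3]1)[CH:11]=[C:7]2OC`, an ethyl group sits on the ring carbon C1 and a hydrogen on the ring carbon C9, while the triple bond C7-C11 carries a methoxy group on C7 and a hydrogen on C11. The step drawn here, read from left to right, is a Diels-Alder reaction of an azine with an alkyne. The azine `CC[c:1]1[n:10][n:8][cH:9][n:6][n:3]1` has four ring nitrogens and two ring carbons: C1 is bonded to N3 and N10, C9 is bonded to N6 and N8, and the pairs N3-N6 and N10-N8 link the two carbons. The alkyne `[CH:11]#[C:7]OC` is methoxyacetylene. The product side holds one molecule, the bicyclic adduct `CC[C@:1]12[N:3]=[N:6][C@H:9]([CH:11]=[C:7]1OC)[N:8]=[N:10]2`. Two bonds are new: C1-C7 joins the carbon bearing the ethyl group to the carbon bearing the methoxy group, and C9-C11 joins the two carbons bearing hydrogen. No connection between atoms is gone. As drawn, C1-N3, C1-N10, N6-C9 and N8-C9 drop to single bonds, N3-N6 and N10-N8 rise to double bonds, and C7-C11 drops to a double bond. C1 and C9 are the bridgeheads of the adduct, linked by three bridges of two atoms each: N3-N6, N10-N8 and C7-C11. Electronic energies in the gas phase are used throughout; the geometries come from B3LYP-D3(BJ)/def2-SVP and stay the same at both levels; a reaction energy is the difference between the separate, relaxed molecules of the two sides. For this step the calculation gives a reaction energy of -48.8 kcal/mol at B3LYP-D3(BJ)/def2-SVP and of -42.7 kcal/mol at B3LYP-D3(BJ)/def2-TZVP; that is a shift of +6.1 kcal/mol. Among the 182 steps counted for this class, the shift has its median at +5.2 kcal/mol; +4.1 kcal/mol to +6.1 kcal/mol holds eight of ten; among those counted, this step lies at the upper end of that span. On a further step of the class, the reaction energy at B3LYP-D3(BJ)/def2-TZVP is estimated as the one at B3LYP-D3(BJ)/def2-SVP plus 5.2 kcal/mol, usually to within 1.1 kcal/mol, as far as that span reaches from the median; the margin is on the shift between the two levels alone, not on how accurate either level is. Applied to this step, the rule turns -48.8 kcal/mol into -43.6 kcal/mol (plus 5.2 kcal/mol), where B3LYP-D3(BJ)/def2-TZVP gives -42.7 kcal/mol; the two values lie 0.9 kcal/mol apart, inside the margin; if the 5.2 kcal/mol is left out, the gap comes to 6.1 kcal/mol.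

How often such an estimate holds was counted on some computed cases of the class; for further cases it may hold less often.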